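`CC(=O)[N-:7]/[N+:9](C)=[N:2]/C.C[Se][CH:8]=[CH2:4]>>C[Se][C@H:8]1[N:2](C)[N:9](C)[N:7](C(C)=O)[CH2:4]1`

`CC(=O)[N-:7]/[N+:9](C)=[N:2]/C.C1CC1[CH:8]=[CH2:4]>>CC(=O)[N:7]1[N:9](C)[N:2](C)[C@@H:8](C2CC2)[CH2:4]1`

The two reactions shown share their class: either one, taken from left to right as drawn, is a 1,3-dipolar cycloaddition of an azimine to an alkene.

The same azimine stands on the left-hand side of the methylseleno member and of the cyclopropyl member: a chain of three nitrogens, with a methyl group on N2, a methyl group on N9 and an acetyl group on N7. N2 and N9 share a double bond, N9 carries a formal positive charge and N7 a formal negative charge. Its partner on that side is an alkene in both members, with C8 double-bonded to C4; C4 is a methylene end, and C8 bears one hydrogen and one substituent. The right-hand side of each reaction is a single molecule with a five-membered ring of C8, N2, N9, N7 and C4. Two bonds are new there: N2-C8 forms and N7-C4 forms. N2-N9 drops to a single bond, C8-C4 drops to a single bond, and the formal charges on N7 and N9 are gone. The one group that is changed sits on C8, an atom whose bonds change, on both sides of the reaction. In the methylseleno member it is the methylseleno group, joined to C8 through selenium; in the cyclopropyl member it is the cyclopropyl group, joined to C8 through a ring carbon.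

Structures are not part of the comparison: reactants and products are the gas-phase ones in both media; two reaction energies within 1.0 kcal/mol of each other are too close to call; otherwise the more negative one is named as the lower; the reaction energies compared are electronic ones, from the single level B3LYP-D3(BJ)/def2-SVP; a reaction energy is, for both members, the difference between the separate, relaxed molecules of the two sides, left-hand side subtracted from right-hand side. The reaction energies in the gas phase are -49.2 kcal/mol (the methylseleno member) and -46.8 kcal/mol (the cyclopropyl member); the difference comes to 2.4 kcal/mol, and the lower value belongs to the methylseleno member. The methylseleno member has a reaction energy of -45.9 kcal/mol in a conductor-like polarizable continuum model of toluene, the cyclopropyl member one of -43.7 kcal/mol; the methylseleno member's reaction energy is the lower of the two, by 2.2 kcal/mol. On paper, the cyclopropyl member's reaction forwards and the methylseleno member's backwards add up to an exchange, whose energy is the cyclopropyl member's reaction energy less the methylseleno member's. As the medium changes, the methylseleno member's reaction energy shifts by +3.3 kcal/mol, the cyclopropyl member's by +3.1 kcal/mol: the difference goes from +2.4 kcal/mol to +2.2 kcal/mol, a change of 0.2 kcal/mol. In this class, where 289 pairs of 214 reactions are counted, a pair's difference changes by a median of 0.5 kcal/mol, against 3.3 kcal/mol for a reaction energy alone, both as sizes; in eight pairs out of ten the change is 0.9 kcal/mol or less; for the 224 pairs that can be ranked in the gas phase, the ranking in the conductor-like model of toluene is the same in 207, reversed in none and too close to call in 17; that count includes this pair. Given a further pair from this class, take the difference in the conductor-like model of toluene to be its value in the gas phase: within 0.9 kcal/mol of that value eight times out of ten; the ranking is kept in 207 of 224 ranked pairs; single reaction energies are shifted at least twice as much, 3.3 kcal/mol against 0.5 kcal/mol in the median; whether the continuum model is right in itself, these counts do not say. The rule, applied to this pair, misses by 0.2 kcal/mol, within the 0.9 kcal/mol allowed; in the gas phase as in the conductor-like model of toluene, the lower reaction energy belongs to the methylseleno member.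

How often such an estimate holds was counted on some computed cases of the class; for further cases it may hold less often.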